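`CO[C@@H]1[C@@H]([N+](=O)[O-])[C@H:4]2[CH:8]=[N:7][C@:2]1(C)[N:9]=[N:5]2`

A: C2 carries a methyl group, and the ring carbon next to it carries a methoxy group. C4 carries one hydrogen, and the ring carbon next to it carries the nitro group.

B: What links C2 and C4?

A: Three bridges. One is N9 doubly bonded to N5, one is C8 doubly bonded to N7, and the third is the pair of substituted carbons. N9 sits on C2 and N5 sits on C4.

B: Show me the step.

A: As drawn, it reads `CO[C@@H]1[C@@H]([N+](=O)[O-])[C@H:4]2[CH:8]=[N:7][C@:2]1(C)[N:9]=[N:5]2>>CO[C@@H]1[C@@H]([N+](=O)[O-])[CH:4]=[CH:8][N:7]=[C:2]1C.[N:5]#[N:9]`.

As drawn, from left to right, this step is a retro-Diels-Alder loss of dinitrogen from the bicyclic adduct of an azine and an alkene.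

B: Which bonds have to change?

A: C2-N9 and N5-C4 break, and N5 and N9 leave as dinitrogen. In the ring, C2-N7 and C4-C8 each rise to a double bond, and C8-N7 drops to a single bond.

B: What would one expect from the structures alone?

A: The forecaster reasoned that two weak carbon-nitrogen single bonds would be traded for the very strong nitrogen triple bond and two conjugated pi bonds. It expected a large release of energy from that trade.

B: And the climb to the saddle point?

A: The forecaster judged that the azo bridge was already placed to leave in one synchronous move. It expected the imine bridge to lower the barrier relative to a saturated analogue. The methyl group on C2 should help slightly, and the nitro group might raise the barrier very slightly.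

B: Then let us go to the calculation. On what footing?

A: Throughout, energies are given in electronic energy at ωB97M-V/def2-TZVP//B3LYP-D3(BJ)/def2-SVP in the gas phase and a barrier is counted from the reactant at its lowest located minimum, unless something else is named.

B: How high is the saddle point?

A: The calculation arrives at a barrier of 9.6 kcal/mol at ωB97M-V/def2-TZVP//B3LYP-D3(BJ)/def2-SVP in the gas phase, in electronic energy, above the reactant at its lowest located minimum. The blind forecast of 32.0 kcal/mol for the barrier in electronic energy above the reactant at its lowest located minimum at ωB97M-V/def2-TZVP//B3LYP-D3(BJ)/def2-SVP in the gas phase lies 22.4 kcal/mol over the calculated value.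

B: What do the same geometries give with other functionals?

A: The barrier in electronic energy above the reactant at its lowest located minimum in the gas phase, always with the saddle point and the minima on both sides as optimised at B3LYP-D3(BJ)/def2-SVP, comes to 6.3 kcal/mol at B3LYP-D3(BJ)/def2-SVP, 4.6 kcal/mol at B3LYP-D3(BJ)/def2-TZVP, 8.3 kcal/mol at PBE0-D3(BJ)/def2-TZVP, 9.3 kcal/mol at ωB97X-D/def2-TZVP and 9.6 kcal/mol at ωB97M-V/def2-TZVP.

B: And against the level of the geometry itself?

A: From B3LYP-D3(BJ)/def2-SVP to B3LYP-D3(BJ)/def2-TZVP//B3LYP-D3(BJ)/def2-SVP the barrier, counted from the reactant at its lowest located minimum, falls by 1.7 kcal/mol; both barriers are in electronic energy in the gas phase. Next, from B3LYP-D3(BJ)/def2-SVP to PBE0-D3(BJ)/def2-TZVP//B3LYP-D3(BJ)/def2-SVP the barrier, counted from the reactant at its lowest located minimum, rises by 2.0 kcal/mol; both barriers are in electronic energy in the gas phase. Then, from B3LYP-D3(BJ)/def2-SVP to ωB97X-D/def2-TZVP//B3LYP-D3(BJ)/def2-SVP the barrier, counted from the reactant at its lowest located minimum, rises by 3.0 kcal/mol; both barriers are in electronic energy in the gas phase.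

B: What happens with a continuum around the molecule?

A: At B3LYP-D3(BJ)/def2-SVP, in electronic energy, a conductor-like polarizable continuum model of acetonitrile in place of the gas phase raises the barrier, counted from the reactant at its lowest located minimum, by 1.3 kcal/mol. Likewise, at B3LYP-D3(BJ)/def2-SVP, in electronic energy, the SMD (solvation model based on density) continuum model of acetonitrile in place of the gas phase raises the barrier, counted from the reactant at its lowest located minimum, by 1.7 kcal/mol.

B: And toluene?

A: At B3LYP-D3(BJ)/def2-SVP, in electronic energy, a conductor-like polarizable continuum model of toluene in place of the gas phase moves the barrier, counted from the reactant at its lowest located minimum, by 0.7 kcal/mol: the two values count as about the same. Then, at B3LYP-D3(BJ)/def2-SVP, in electronic energy, the SMD (solvation model based on density) continuum model of toluene in place of the gas phase moves the barrier, counted from the reactant at its lowest located minimum, by 0.7 kcal/mol: the two values count as about the same.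

B: Where does the step lead?

A: The step has a reaction energy of -36.8 kcal/mol at ωB97M-V/def2-TZVP//B3LYP-D3(BJ)/def2-SVP in the gas phase, in electronic energy, between the minima at the two ends of the path. It also has a reaction energy of -35.4 kcal/mol at B3LYP-D3(BJ)/def2-SVP in the gas phase, in electronic energy, between the minima at the two ends of the path. The products give a reaction energy of -34.8 kcal/mol at ωB97M-V/def2-TZVP//B3LYP-D3(BJ)/def2-SVP in the gas phase, in electronic energy, between the separate, relaxed molecules of the two sides. The blind forecast of -48.0 kcal/mol for the reaction energy in electronic energy between the separate, relaxed molecules of the two sides at ωB97M-V/def2-TZVP//B3LYP-D3(BJ)/def2-SVP in the gas phase lies 13.2 kcal/mol under the calculated value.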